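The bonds to be made and broken can be read from the reaction as drawn, `O=[S:4]1CCC1.CC(C)[C:2](=[O:5])[O:3][OH:6]>>O=[S:4]1(=[O:6])CCC1.CC(C)[C:2]([OH:5])=[O:3]`: S4-O6 and H6-O5 form, O6-H6 and O6-O3 break. In the drawing, O3-C2 rises to a double bond and C2-O5 drops to a single bond. O6 thus passes from O3 to S4, and H6 passes from O6 to O5. The sulfoxide is drawn as a four-membered ring of one sulfur and three carbons, and the same ring stands in the sulfone. As drawn, from left to right, this step is an oxidation of a sulfoxide to a sulfone by a peracid. The barrier is computed for the neutral sulfoxide and the neutral peracid in the gas phase, so it gives no rate, and this step alone does not show how a sulfoxide compares with its sulfide.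

How high is the saddle point of this step? One saddle point can carry several numbers, all of them correct, so two questions come before any answer: from which starting point is the climb counted, and at which level of theory is the energy taken? A convention comes first: here the level is ωB97M-V/def2-TZVP//B3LYP-D3(BJ)/def2-SVP in the gas phase, energies are told in electronic energy and a barrier is measured from the separated molecules, save where something else is named. For the separated sulfoxide and peracid, the calculation gives an 18.9 kcal/mol barrier at ωB97M-V/def2-TZVP//B3LYP-D3(BJ)/def2-SVP in the gas phase, in electronic energy, above the separated molecules.

The two molecules can also meet in a complex, and this minimum at the reactant end of the path is a starting point of its own. Counted from that complex, the same saddle point carries a 23.9 kcal/mol barrier at ωB97M-V/def2-TZVP//B3LYP-D3(BJ)/def2-SVP in the gas phase, in electronic energy, above the complex of the two partners. How far apart do the two zeros lie at the level of the geometries? Counted from the complex of the two partners the barrier in electronic energy at B3LYP-D3(BJ)/def2-SVP in the gas phase is 8.2 kcal/mol higher than counted from the separated molecules. The depth of the complex is no sharp number here: in a double-zeta basis close partners borrow each other's basis functions, and that lowers both the complex and the transition state by a few kcal/mol against the separated molecules.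

The second question concerns the level of theory, with the geometries held fixed. What does each level give for this one saddle point? Set side by side, the barrier in electronic energy above the separated molecules in the gas phase, always with the saddle point and the minima on both sides as optimised at B3LYP-D3(BJ)/def2-SVP, comes to 6.0 kcal/mol at B3LYP-D3(BJ)/def2-SVP, 21.6 kcal/mol at M06-2X/6-311+G(d,p), 17.2 kcal/mol at ωB97X-D/6-311+G(d,p) and 18.9 kcal/mol at ωB97M-V/def2-TZVP. Against the level of the geometries, from B3LYP-D3(BJ)/def2-SVP to M06-2X/6-311+G(d,p)//B3LYP-D3(BJ)/def2-SVP the barrier, counted from the separated molecules, rises by 15.6 kcal/mol; both barriers are in electronic energy in the gas phase. In the same comparison, from B3LYP-D3(BJ)/def2-SVP to ωB97X-D/6-311+G(d,p)//B3LYP-D3(BJ)/def2-SVP the barrier, counted from the separated molecules, rises by 11.2 kcal/mol; both barriers are in electronic energy in the gas phase.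

Where does the step lead, once the sulfone and the carboxylic acid have formed? The step has a reaction energy of -76.7 kcal/mol at ωB97M-V/def2-TZVP//B3LYP-D3(BJ)/def2-SVP in the gas phase, in electronic energy, between the minima at the two ends of the path. The path shows a reaction energy of -61.3 kcal/mol at B3LYP-D3(BJ)/def2-SVP in the gas phase, in electronic energy, between the minima at the two ends of the path.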